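`N[O:7][CH2:8][CH2:3][CH:4]=O`

Let us put this chain on the board and read it from the nitrogen end. An amino group sits on O7, O7 sits on the methylene carbon C8, C8 is joined to a second methylene carbon, C3, and C3 carries C4, an aldehyde carbon with its doubly bonded oxygen and its one hydrogen. So O7 stands on one end of a three-carbon chain and the aldehyde oxygen on the other. The reaction as drawn is `N[O:7][CH2:8][CH2:3][CH:4]=O>>[CH2:8]=[CH2:3].N[O:7][CH:4]=O`.

On the right we find two molecules. One of them, `[CH2:8]=[CH2:3]`, holds C8 and C3 with their hydrogens. The other, `N[O:7][CH:4]=O`, holds the amino group, O7 and C4 with its aldehyde oxygen. The amino group stays on O7 on both sides of the arrow, and C4 keeps its oxygen and its hydrogen. Setting the two sides against each other, we can name the changes. C4-O7 is a new bond. C3-C4 breaks, C8-O7 breaks, and C8-C3 rises to a double bond. That makes one bond formed and two broken, with a fourth bond changing its order. Read as a whole, the aldehyde carbon trades its partner C3 for O7. C4, O7, C8 and C3 are the reacting atoms, and at the transition state they form a ring of four atoms.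

A few things are open. How high is the pass that the chain has to cross on its way to the two molecules? Where along the stretch of the path in which the bonds change does the transition state lie? And do the bonds change together or one after the other?

Two conventions go in the corner of the board. Energies are given in electronic energy at B3LYP-D3(BJ)/def2-SVP in the gas phase, unless something else is named, and a barrier is counted from the minimum at the reactant end of the path. By bond order is meant the Wiberg bond order in the IAO basis, by charge the IAO charge.

Now take the ring of four atoms and read three of its sides: the new bond at O7 and the two bonds that break. In the calculation, at 49% of the stretch of the path in which the bonds change the electronic energy at B3LYP-D3(BJ)/def2-SVP in the gas phase is 49.8 kcal/mol above the minimum at the reactant end of the path, with C4-O7 at 1.73 Å (bond order 0.48), C3-C4 at 1.78 Å (0.73), C8-O7 at 1.82 Å (0.63).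

Where, then, is the top of the pass? The transition state lies at 64% of the stretch of the path in which the bonds change, and judged by how far the bond changes have come, the transition state is central. For the climb to that saddle point the calculation finds a barrier of 58.2 kcal/mol in electronic energy above the minimum at the reactant end of the path at B3LYP-D3(BJ)/def2-SVP in the gas phase. Beside it we write a barrier of 61.9 kcal/mol in electronic energy above the minimum at the reactant end of the path at ωB97M-V/def2-TZVP//B3LYP-D3(BJ)/def2-SVP in the gas phase.

Next on the board go the same three sides of the ring, further along the path. There, at 75% of the stretch of the path in which the bonds change the electronic energy at B3LYP-D3(BJ)/def2-SVP in the gas phase is 53.4 kcal/mol above the minimum at the reactant end of the path, with C4-O7 at 1.53 Å (bond order 0.77), C3-C4 at 2.07 Å (0.27), C8-O7 at 2.06 Å (0.15). The point at 75% of that stretch is not the path's end: its energy stands 47.5 kcal/mol above the minimum at the product end of the path. Then comes a reaction energy of 5.9 kcal/mol in electronic energy between the minima at the two ends of the path at B3LYP-D3(BJ)/def2-SVP in the gas phase.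

Do the bonds change together, or one after the other? C4-O7 reaches half of its change at 57% of the stretch of the path in which the bonds change, and C8-O7 reaches half of its change at 57% of that stretch. C3-C4 reaches half of its change at 63% of that stretch.

And how many stages does the path have? The path has a single stage.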